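Question: what does the ring closure of `[CH2:3]=[CH:8]C(=[OH+])[C:6](=[CH2:5])C(=O)OCC` to `CCOC(=O)[C:6]1=C(O)[CH+:8][CH2:3][CH2:5]1` cost, how long is C3-C5 at its transition state, and where on the path does that transition state stand?

The forecaster could see the structures, the bonds that change, the level and the medium, and it could see no number of the calculation. The reactant is a protonated ketone with the positive charge drawn on oxygen. One side of the carbonyl carbon carries a vinyl arm, with C8 double-bonded to the methylene end C3. The other side carries C6, which is double-bonded to the methylene end C5 and bears the ethyl ester group. C3-C5 forms, C3-C8 drops to a single bond, C6-C5 drops to a single bond, and the bond between C6 and the carbonyl carbon rises to a double bond. The product holds a five-membered ring. In it the former carbonyl carbon bears a hydroxyl group, and the positive charge is drawn on C8.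

The forecaster reasoned that the cation would close in a conrotatory electrocyclic step. It reasoned that protonation would make this closure easier than that of the neutral counterpart. The forecaster expected the ester group on C6 to weaken the donation behind the closure and to raise the barrier. The forecaster judged that part of the cost would lie in bringing C3 and C5 into bonding range, and it thought that the twisting of the arms would add to that cost. The forming bond should still be long at the transition state, and the redistribution of charge should be only partway complete. The forecaster concluded that the transition state would stand near the middle of the path.

For the energies that come next, what follows is free energy (harmonic, 1 atm) at M06-2X/def2-TZVP on geometries from B3LYP-D3(BJ)/def2-SVP in the gas phase wherever nothing else is named, with each barrier counted from the minimum at the reactant end of the path. The calculation gives the ring closure a barrier in free energy (harmonic, 1 atm) above the minimum at the reactant end of the path at M06-2X/def2-TZVP//B3LYP-D3(BJ)/def2-SVP in the gas phase that comes to 23.2 kcal/mol. The blind forecast of 16.0 kcal/mol for the barrier in free energy (harmonic, 1 atm) above the minimum at the reactant end of the path at M06-2X/def2-TZVP//B3LYP-D3(BJ)/def2-SVP in the gas phase came out 7.2 kcal/mol too low. The step comes with a reaction energy of 2.9 kcal/mol in free energy (harmonic, 1 atm) between the minima at the two ends of the path at M06-2X/def2-TZVP//B3LYP-D3(BJ)/def2-SVP in the gas phase. The path runs in one stage.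

The new bond ends with C3-C5 at 1.53 Å at the product end of the path, and the saddle point has C3-C5 at 2.07 Å at the transition state. The forecast of 2.15 Å for C3-C5 came out 0.08 Å too long, which counts as a hit.

For how far the bonds have come, bond orders are Wiberg bond orders in the IAO basis and charges are IAO charges, at B3LYP-D3(BJ)/def2-SVP. The methylene end C3 carries -0.16 e on C3 at the reactant end of the path and -0.19 e on C3 at the transition state. The methylene end C5 carries -0.13 e on C5 at the reactant end of the path and -0.17 e on C5 at the transition state. The optimised saddle point has a C3-C5 bond order of 0.46, a C3-C8 bond order of 1.46 and a C6-C5 bond order of 1.38. C3-C5 stands at 45% of its change in bond order. On the place of the step between its two ends, the blind forecast that the transition state would be central holds: the saddle point is central.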